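What has to happen in `C/[C:7]([CH3:5])=[O+:1]/[O-:4]>>C[C:7](=[CH2:5])[O:1][OH:4]`, and how high is its barrier?

H5-O4 has to be made and H5-C5 has to be broken. As drawn, from left to right, this step is a 1,4-shift of a hydrogen from the syn alkyl group of a carbonyl oxide to its end oxygen. The reactant `C[C:7]([CH3:5])=[O+:1][O-:4]` is drawn with a double bond from C7 to O1, and O1 carries the formal positive charge. O1 is joined to O4, the end oxygen, which carries the formal negative charge and no hydrogen. C7 also bears two methyl groups, and C5, the carbon of one of them, holds H5. In the product `[CH2:5]=[C:7](C)[O:1][OH:4]` neither oxygen carries a charge. C5-C7 rises to a double bond, which leaves C5 a methylene end, and C7-O1 drops to a single bond. O4 now bears the former H5, and the product is a hydroperoxide.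

Both barriers are electronic energies in the gas phase, counted from the reactant at its lowest located minimum, on geometries from B3LYP-D3(BJ)/def2-SVP. From B3LYP-D3(BJ)/def2-SVP to ωB97M-V/def2-TZVP this step's barrier goes from 16.2 kcal/mol to 16.0 kcal/mol: by -0.2 kcal/mol. The class's own record, 52 steps computed alike: a median move of +0.1 kcal/mol, eight of ten from -0.9 kcal/mol to +0.8 kcal/mol: this step lies inside that span. In the median the class hardly moves, by +0.1 kcal/mol: what matters is the allowance; take the barrier at B3LYP-D3(BJ)/def2-SVP of a next step computed alike and add the median of its class; the barrier at ωB97M-V/def2-TZVP should lie within 1.0 kcal/mol of that: eight of ten or more of the counted steps lay inside. This step's own barriers, 16.2 kcal/mol at B3LYP-D3(BJ)/def2-SVP and 16.0 kcal/mol at ωB97M-V/def2-TZVP, differ by 0.2 kcal/mol; the sum with the median, 16.3 kcal/mol, is 0.3 kcal/mol off, within the allowance; here the barrier at B3LYP-D3(BJ)/def2-SVP taken as it is lies nearer than the sum. This step is itself among the 52 steps counted.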